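In `[BH3-:3][NH3+:4].N#Cc1cccc(C[CH:8]=[O:1])c1>>[BH2:3][NH2:4].N#Cc1cccc(C[CH2:8][OH:1])c1`, the bonds to be made are H4-O1 and H3-C8, and those to be broken are H4-N4 and B3-H3. The step drawn here, read from left to right, is a transfer of two hydrogens from an amine borane to a carbonyl group. The amine borane `[BH3-:3][NH3+:4]` consists of B3 and N4 joined by a single bond, with three hydrogens on each of these atoms; as drawn, B3 carries a formal negative charge and N4 a formal positive charge. H3 is one of the three hydrogens on B3, and H4 is one of the three on N4. The carbonyl partner `N#Cc1cccc(C[CH:8]=[O:1])c1` is an aldehyde. Its reacting carbon, C8, bears one hydrogen and a methylene group and is double-bonded to O1. That methylene group links C8 to a benzene ring, which carries a cyano group in the meta position relative to the methylene group. The ring and the cyano group are drawn unchanged on both sides of the arrow. H3 passes from B3 to C8, and H4 passes from N4 to O1. C8-O1 drops to a single bond. B3-N4 is drawn as a single bond on both sides of the arrow. In `N#Cc1cccc(C[CH2:8][OH:1])c1`, C8 now bears two hydrogens, the former H3 being the new one, and O1 bears the former H4 as a hydroxyl group, so the aldehyde has become a primary alcohol. In `[BH2:3][NH2:4]`, B3 and N4 each bear two hydrogens, and the formal charges of the amine borane are gone. Both barriers are electronic energies in the gas phase, counted from the complex of the two partners, on geometries from B3LYP-D3(BJ)/def2-SVP. At M06-2X/def2-TZVP the saddle point lies 1.6 kcal/mol below the separated molecules and above the complex to which they first bind, 12.4 kcal/mol below them: the barriers here count from that complex. From M06-2X/def2-TZVP to ωB97M-V/def2-TZVP this step's barrier goes from 10.8 kcal/mol to 12.8 kcal/mol: by +2.0 kcal/mol. Eight of ten of the 155 steps of its class computed alike show a move between +1.7 kcal/mol and +2.9 kcal/mol, with a median of +2.3 kcal/mol: this step lies inside that span. In eight of ten or more of these steps the class's median, added to the barrier at M06-2X/def2-TZVP, gave the barrier at ωB97M-V/def2-TZVP to within 0.6 kcal/mol: on a next step of the class computed alike allow for that much. For this step too the sum came within the allowance: 13.1 kcal/mol, 0.3 kcal/mol from its barrier at ωB97M-V/def2-TZVP; with nothing added the two barriers lie 2.0 kcal/mol apart; this step is one of the 155 steps counted.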